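`CC/[N:9]=[C:3](\c1ccoc1)[N:6](C)[C:5](C)=O`

Which bonds have to be made and broken? Take C5-N9 and C5-N6 in the reaction as drawn: `CC/[N:9]=[C:3](\c1ccoc1)[N:6](C)[C:5](C)=O>>CC[N:9](/[C:3](c1ccoc1)=[N:6]/C)[C:5](C)=O`. As drawn, from left to right, this step is a 1,3-shift of an acyl group between the two nitrogens of an amidine.

What is the reactant? It is an amidine whose central carbon, C3, carries a furan ring through a ring carbon that has no bond to the ring oxygen. N9 bears an ethyl group and stands double-bonded to C3. N6 is joined to C3 by a single bond and bears a methyl group and an acetyl group. What sits at C5 beyond N6? You find a methyl group and a carbonyl oxygen. And the product? It is again an amidine, with the acetyl group on N9. C5-N9 forms, and C5-N6 breaks. N6-C3 rises to a double bond, and C3-N9 drops to a single bond.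

The structures are the gas-phase ones throughout, and a solvent model is laid on them in single-point calculations; every barrier is taken from the reactant at its lowest located minimum; one level serves throughout, B3LYP-D3(BJ)/def2-SVP, and the energies are electronic. For this step a barrier of 29.1 kcal/mol in the gas phase stands beside one of 26.6 kcal/mol in a conductor-like polarizable continuum model of acetonitrile: the change of medium shifts the barrier by -2.5 kcal/mol. Among the steps counted for the class, 86 in all, this change of medium moves the barrier by -2.1 kcal/mol in the median; -3.8 kcal/mol to -0.8 kcal/mol covers eight of ten steps; this step belongs to those counted and lies within that span. Should a further step of the class come up, the barrier in the conductor-like model of acetonitrile is estimated as the one in the gas phase less 2.1 kcal/mol; the margin that goes with the estimate is 1.7 kcal/mol (so far does the span reach from its median); no error of a continuum model is in that margin, only the spread of the shift; at 1.7 kcal/mol the margin is over half of the median's 2.1 kcal/mol: the rule says which way the barrier shifts rather than how far. Worked through for this step, 29.1 kcal/mol less 2.1 kcal/mol equals 27.0 kcal/mol, beside 26.6 kcal/mol computed in the conductor-like model of acetonitrile, and that leaves 0.4 kcal/mol, inside the margin; without the 2.1 kcal/mol of the rule the gap is 2.5 kcal/mol.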